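How close can someone get to this barrier and these two bond lengths from the structures alone?

Let us take it slowly. The forecaster had the structures and the bonds that change, and it had no number from the calculation. The step as drawn is `C1(CCN(c2[c:5]([Cl:4])c3nnc(CC4CC4)n3cc2)CC1)c1ccc(cc1)OCCOC.c1cc[n-:6]c1>>C1CC1Cc1n2c([c:5](c(cc2)N2CCC(c3ccc(cc3)OCCOC)CC2)-[n:6]2cccc2)nn1.[Cl-:4]`. In kind, the step is an attack of an anion on an aromatic carbon that bears a halogen. C5 carries Cl4 and stands next to the ring carbon that bears the piperidine nitrogen. The pyrrolide has its formal charge on N6. C5-N6 forms and C5-Cl4 breaks, and Cl4 leaves as chloride.

Now follow the forecaster's reasoning from those structures. The forecaster reasoned that the triazole ring and the bridgehead nitrogen would draw density away from C5. It expected the piperidine nitrogen to push electrons back into the ring. The forecaster judged the ring only moderately activated. It thought pyrrolide a delocalised anion of modest nucleophilicity. The forecaster reasoned that the barrier would be set by that ring and that nucleophile. At the saddle point it expected C5-N6 to be substantially formed but long. The forecaster reasoned that C5-Cl4 would be moderately stretched, since chloride should leave easily once the ring had accepted the charge.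

Now to the numbers themselves. A neural network potential named OrbMol v2 gave the energies and structures. Values are gas-phase free energy (low modes treated after Grimme, 1 atm and 298 K), counted from the complex of both partners.

Take the height of the step. The calculation gives a barrier that comes to 29.3 kcal/mol. The blind guess of 21.0 kcal/mol for the barrier lies 8.3 kcal/mol under the calculated value. Across the whole step, the computed energies give a -32.1 kcal/mol reaction energy from one end of the path to the other, with the products together as one complex. One conformer and arrangement of the partners was followed, and a lower one is not ruled out.

Next come the two bonds, one at a time. The charges and the Wiberg bond orders stem from GFN2-xTB. For the new bond, the optimised structures show C5-N6 at 1.42 Å in the path's last minimum. Set beside it are a bond order of 0.41 for C5-N6 in the transition structure and a C5-N6 distance of 1.96 Å at the transition state. The guess of 1.85 Å for C5-N6 is 0.11 Å shorter than the calculated value.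

The two partners can be compared as well. The pyrrolide has given up electron density at the saddle point, and the substrate has taken up electron density at the transition state.

That leaves the carbon-chlorine bond. Its computed geometry has a C5-Cl4 distance of 1.73 Å at the start of the path. Beside it stand a bond order of 0.90 for C5-Cl4 at the saddle and a C5-Cl4 distance of 1.79 Å at the saddle. The forecast of 2.12 Å for C5-Cl4 is 0.33 Å longer than the calculated value. The potential mimics ωB97M-V with def2-TZVPD. To match DFT on steps of this kind, the energy of the saddle point was lowered by three tenths of a kcal/mol.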